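Start with the drawing, `O=C1CC[N+:9](=[CH2:5])[N-:4]1.CC[C:7]#[C:6]C>>CC[C:7]1=[C:6](C)[CH2:5][N:9]2CCC(=O)[N:4]21`, and look at what sits on the reacting atoms. As drawn, from left to right, this step is a 1,3-dipolar cycloaddition of an azomethine imine to an alkyne.

What do you see in `[CH2:5]=[N+:9]1CCC(=O)[N-:4]1`? You see a five-membered ring made of a carbonyl carbon, two methylene carbons and two adjacent nitrogens. N4 carries the negative formal charge and is bonded to the carbonyl carbon. N9 carries the positive formal charge, and it is bonded to a ring methylene group and to N4. Outside the ring, N9 has a double bond to C5, a methylene end with two hydrogens. And the partner, `C[C:6]#[C:7]CC`? It is an alkyne whose triple bond joins C6, which bears a methyl group, to C7, which bears an ethyl group.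

Which bonds change? C5-C6 forms, and N4-C7 forms. C5-N9 drops to a single bond, and C6-C7, triple in the alkyne, is a double bond in `CC[C:7]1=[C:6](C)[CH2:5][N:9]2CCC(=O)[N:4]12`. Where are the formal charges now? The product, as drawn, has none. It carries a second five-membered ring, made of N4, N9, C5, C6 and C7, and you can see that this ring shares the nitrogen-nitrogen bond with the ring of the starting molecule.

All barriers rest on electronic energies from B3LYP-D3(BJ)/def2-SVP; every barrier is taken from the separated molecules; a solvent model enters by single points alone, on the geometries optimised in the gas phase. The barrier of this step is 6.7 kcal/mol in the gas phase, 11.8 kcal/mol in a conductor-like polarizable continuum model of acetonitrile, and the shift is +5.1 kcal/mol. In the class as counted, 187 steps, a median shift of +3.1 kcal/mol is found, and a span of +1.7 kcal/mol to +5.7 kcal/mol for eight of ten; this step is one of the counted; it lies within that span. When a further step of the class is taken up, add 3.1 kcal/mol to its barrier in the gas phase to estimate the one in the conductor-like model of acetonitrile; the margin on that is 2.6 kcal/mol (so far does the span reach from its median); the margin takes up the spread of the shift: how near a continuum model comes to a real solvent is another matter; the margin of this class is larger than half of its median shift (2.6 kcal/mol against 3.1 kcal/mol): in eight of ten counted steps the barrier shifts the same way, by +1.7 kcal/mol at one end and +5.7 kcal/mol at the other. This step's barrier by the rule is 6.7 kcal/mol plus 3.1 kcal/mol, which is 9.8 kcal/mol, while the conductor-like model of acetonitrile gives 11.8 kcal/mol, and that leaves 2.0 kcal/mol, inside the margin; the barrier in the gas phase, left as it is, lies 5.1 kcal/mol from the value computed in the conductor-like model of acetonitrile.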